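Let us begin with what the forecaster has in front of it: the structures, the bonds that change, the level and the medium, and no number from any calculation. It has no energy, no distance and no bond order to lean on.

We put on the board what it sees: `CC(C)/[CH:7]=[CH:8]/[CH2:5][O:3][C:6](C(Cl)(Cl)Cl)=[NH:1]>>CC(C)[C@@H:7]([CH:8]=[CH2:5])[NH:1][C:6](C(Cl)(Cl)Cl)=[O:3]`.

The step drawn here, read from left to right, is a [3,3]-sigmatropic rearrangement of an allylic imidate to an amide (the Overman type).

Let us walk along the chain. C7 and C8 share the double bond, and C7 carries the isopropyl group. C8 is joined to the methylene carbon C5, C5 to O3, and O3 to C6. C6 carries the trichloromethyl group and a double bond to N1, and N1 holds one hydrogen. Six atoms take part: N1, C6, O3, C5, C8 and C7. N1-C7 forms and O3-C5 breaks. C6-O3 rises to a double bond while N1-C6 drops to a single bond, and in the same step C5-C8 rises to a double bond while C8-C7 drops to a single bond.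

Now the reasoning from the drawing alone. The forecaster reasoned that turning an imidate into an amide should be strongly downhill. It concluded that the transition state should resemble the reactant, and it judged the saddle point to be early. The forecaster thought that the trichloromethyl group on C6 would polarize the system and loosen the breaking bond. It expected O3-C5 to be stretched well beyond its normal length at the transition state. It expected N1-C7 to be still quite long there, and it thought that the isopropyl group on C7 would lengthen that bond slightly. For the climb it reasoned that the electron-poor imidate should lower the barrier somewhat, and it reasoned that the substituted alkene end should raise it a little. It guessed one figure for each of the two bond lengths and one figure for the free-energy barrier.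

Now we turn to the calculation. The six reacting atoms form a ring at the transition state, and they lie roughly as in the chair form of cyclohexane.

How far does O3-C5 stretch? The optimised structures take us from an O3-C5 distance of 1.45 Å at the reactant end of the path to an O3-C5 distance of 1.99 Å at the transition state. The forecast of 1.95 Å for O3-C5 came out 0.04 Å too short, which counts as a hit.

Next we look at the forming bond. On this side of the ring the optimised structures have an N1-C7 distance of 1.47 Å at the product end of the path and an N1-C7 distance of 2.24 Å at the transition state. The forecast of 2.25 Å for N1-C7 came out 0.01 Å too long, which counts as a hit.

Distances alone leave open how far each bond has come, and for that question we turn to another measure: bond orders are Wiberg bond orders in the IAO basis and charges are IAO charges, at B3LYP-D3(BJ)/def2-SVP. The saddle point carries a bond order of 0.27 for N1-C7 at the transition state and a bond order of 0.36 for O3-C5. Around the ring, the atoms N1, C6 and O3 carry a bond order of 1.57 for N1-C6 and a bond order of 1.40 for C6-O3. The atoms C5, C8 and C7 carry a bond order of 1.44 for C5-C8 and a bond order of 1.48 for C8-C7.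

What do these orders say as progress? N1-C7 has made 28% of its change in bond order, and O3-C5 has made 60% of its change in bond order. On average the two forming and breaking bonds stand at 44% of their change in bond order. As for where the saddle point stands on the path, the blind forecast that the transition state would be early does not hold: the saddle point is central.

Let us set the two bonds side by side. At the transition state, N1-C7 is less advanced than O3-C5. Along the path O3-C5 changes before N1-C7, with a synchronicity of 0.64 at the transition state. The path runs in one stage.

What remains on the board is the energy of the step. Here the level is ωB97M-V/def2-TZVP//B3LYP-D3(BJ)/def2-SVP in the gas phase, energies are told in free energy (low modes after Grimme, 1 atm) and a barrier is measured from the reactant at its lowest located minimum, save where something else is named. Between the two ends of the step the calculation has a -18.4 kcal/mol reaction energy between the reactant and the product, each at its lowest located minimum, in free energy (low modes after Grimme, 1 atm) at ωB97M-V/def2-TZVP//B3LYP-D3(BJ)/def2-SVP in the gas phase.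

How high is the climb? It comes out as a 33.1 kcal/mol barrier above the reactant at its lowest located minimum, in free energy (low modes after Grimme, 1 atm) at ωB97M-V/def2-TZVP//B3LYP-D3(BJ)/def2-SVP in the gas phase. The blind forecast of 27.0 kcal/mol for the barrier in free energy (low modes after Grimme, 1 atm) above the reactant at its lowest located minimum at ωB97M-V/def2-TZVP//B3LYP-D3(BJ)/def2-SVP in the gas phase came out 6.1 kcal/mol too low.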